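The first thought on seeing `C=C[N:8]=[N+:7]=[N-:6].C[C:2](C)=[CH:5]C1OCCO1>>C=C[N:8]1[N:7]=[N:6][C:2](C)(C)[C@H:5]1C1OCCO1` is of a new ring. N8 forms a bond to C5, N6 forms a bond to C2, and a five-membered ring closes. C5-C2 drops to a single bond, and N8-N7 drops to a single bond. As drawn, from left to right, this step is a 1,3-dipolar cycloaddition of an azide to an alkene. Partner A is `C=C[N:8]=[N+:7]=[N-:6]`, which bears N6, N7 and N8, and partner B is `C[C:2](C)=[CH:5]C1OCCO1`, which bears C2 and C5. In the drawing, C2 carries two methyl groups, C5 carries a hydrogen and a dioxolane ring, and N8 carries a vinyl group.

The forecaster reasoned that partner A would give up its cumulated nitrogen bonding in the addition. It concluded that this loss should set the height of the barrier. The forecaster pictured partner B as electron-rich overall and reasoned that it should donate into partner A. The forecaster argued that the donation should run mainly from C5 into N8, mistaking N8 for the electrophilic end, which in an azide is the terminal nitrogen, N6. It concluded that N8-C5 should be the shorter of the two forming bonds at the transition state. The forecaster expected N6-C2 to stay noticeably longer, given the two methyl groups on C2. The dioxolane ring on C5 was thought to keep N8-C5 from becoming extremely short. The vinyl group on N8 was thought to leave this picture unchanged. The forecaster reasoned that the forming bonds would have typical partial lengths, so it judged that the transition state would be central.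

The path runs in one stage, through a saddle point with a single imaginary frequency of 361i cm-1. Unless the sentence names something else, read every energy as electronic energy at ωB97M-V/def2-TZVP on geometries from B3LYP-D3(BJ)/def2-SVP in the gas phase and every barrier as measured from the complex of the two partners. The addition faces a barrier that comes to 24.9 kcal/mol in electronic energy above the complex of the two partners at ωB97M-V/def2-TZVP//B3LYP-D3(BJ)/def2-SVP in the gas phase. The blind forecast of 23.0 kcal/mol for the barrier in electronic energy above the complex of the two partners at ωB97M-V/def2-TZVP//B3LYP-D3(BJ)/def2-SVP in the gas phase turned out 1.9 kcal/mol too low, which counts as a hit. The path ends at the product with a reaction energy that comes to -29.1 kcal/mol in electronic energy between the minima at the two ends of the path at ωB97M-V/def2-TZVP//B3LYP-D3(BJ)/def2-SVP in the gas phase.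

The ring of five reacting atoms in the optimised structure has N8-C5 at 2.18 Å at the transition state. The forecast of 2.15 Å for N8-C5 turned out 0.03 Å too short, which counts as a hit. The computed geometry also has N6-C2 at 2.14 Å. The forecast of 2.40 Å for N6-C2 turned out 0.26 Å too long. The finished ring has N8-C5 at 1.46 Å at the product end of the path and N6-C2 at 1.50 Å.

The frontier orbitals of the two partners come next. The gap from the HOMO of partner A to the LUMO of partner B at B3LYP-D3(BJ)/def2-SVP, 6.9 eV, is larger than the gap from the HOMO of partner B to the LUMO of partner A at B3LYP-D3(BJ)/def2-SVP, 5.6 eV. Bond orders are Wiberg bond orders in the IAO basis and charges are IAO charges, at B3LYP-D3(BJ)/def2-SVP. In the charge balance, partner B has given up 0.10 e of charge at the transition state, and partner A has taken up 0.10 e of charge at the transition state. The bonds being made carry N8-C5 with a bond order of 0.30 at the transition state and N6-C2 with a bond order of 0.34. The partners' own bonds appear as N8-N7 with a bond order of 1.38, C5-C2 with a bond order of 1.49 and N7-N6 with a bond order of 2.10. N8-C5 stands at 31% of its change in bond order, and N6-C2 stands at 36% of its change in bond order. The structure has a synchronicity of 0.93 at the transition state. On average the two forming bonds stand at 33% of their change in bond order at the transition state. The blind forecast that the transition state would be central does not hold: the transition state is early.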